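`FC(F)(F)[C:3]1=[CH:1][CH2:8]C[CH2:7]1`

Take the drawing and read off what sits where. The trifluoromethyl group stands on C3, and C3 carries the double bond to C1. Bonded to C1 is C8, which bears H8. Bonded to C3 is C7, which bears H7. So each of the two hydrogens that will leave sits on a carbon next to one end of the double bond. One methylene group links C8 and C7 and closes the ring. The reactant `FC(F)(F)C1=CCCC1` is a five-membered ring of carbon atoms, and the trifluoromethyl group is its one substituent.

What has to change? Write the equation out with its labels: `FC(F)(F)[C:3]1=[CH:1][CH2:8]C[CH2:7]1>>FC(F)(F)[C:3]1=[CH:7]C[CH:8]=[CH:1]1.[H][H]`. The H8-C8 bond breaks and the C7-H7 bond breaks. The H8-H7 bond forms, and the two hydrogens leave as one molecule, `[H][H]`. Inside the ring, C8-C1 rises to a double bond, C3-C7 rises to a double bond, and C1-C3 drops to a single bond. The ring of `FC(F)(F)[C:3]1=[CH:7]C[CH:8]=[CH:1]1` holds two double bonds, joined by C1-C3, and the trifluoromethyl group stays on C3.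

As drawn, from left to right, this step is a loss of dihydrogen from a five-membered ring (a 1,4-elimination across the ring).

What would you predict from this alone, with no computer at hand? Let us hear how a forecaster reasoned from the structures. The forecaster pictured H8 and H7 passing to each other while the double bond would shift to its new place. The forecaster reasoned that electrons would move in a closed cycle over C8, C1, C3, C7, H7 and H8. Such a cycle should let the path run through a single saddle point, with no intermediate on the way. The forecaster argued that two strong carbon-hydrogen bonds would be lost to make one hydrogen molecule and one further double bond. It concluded that this cost would dominate the barrier and that the step would be clearly uphill. From an uphill step the forecaster inferred a late transition state. Both carbon-hydrogen bonds should be largely broken there, and the H8-H7 bond should be only partly made. The forecaster judged that H8-C8 would be well along in breaking before H8-H7 gained much of its final strength. The forecaster also guessed a figure for the barrier. Hold on to these expectations while you walk the path.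

Now put these ideas to the calculation. Barriers are counted from the minimum at the reactant end of the path; unless something else is named they are given in electronic energy, in the gas phase, at B3LYP-D3(BJ)/def2-SVP. Bond orders are Wiberg bond orders in the IAO basis. Which atoms should you watch? Watch the two hydrogens and the two carbons that hold them, so keep three bonds in view: H8-H7, H8-C8 and C7-H7.

How many stages does the path have? The blind forecast that the path would run in one stage holds: the path has a single stage.

Stand near the start of the stretch in which these bonds change, and read the distance between the two hydrogens and the distance from each hydrogen to its carbon. In the calculation, at 8% of the stretch of the path in which the bonds change the electronic energy at B3LYP-D3(BJ)/def2-SVP in the gas phase is 33.4 kcal/mol above the minimum at the reactant end of the path, with H8-H7 at 1.49 Å (bond order 0.06), H8-C8 at 1.24 Å (0.83), C7-H7 at 1.23 Å (0.84).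

The next thing to ask is how high the path goes. How tall is the summit? The climb comes out as a barrier of 62.2 kcal/mol in electronic energy above the minimum at the reactant end of the path at B3LYP-D3(BJ)/def2-SVP in the gas phase. Beside it stands a barrier of 65.7 kcal/mol in electronic energy above the minimum at the reactant end of the path at ωB97M-V/def2-TZVP//B3LYP-D3(BJ)/def2-SVP in the gas phase. The blind forecast of 66.0 kcal/mol for the barrier in electronic energy above the minimum at the reactant end of the path at B3LYP-D3(BJ)/def2-SVP in the gas phase came out 3.8 kcal/mol too high.

Where on the stretch does that summit lie? The transition state lies at 42% of the stretch of the path in which the bonds change. The blind forecast that the transition state would be late does not hold: judged by how far the bond changes have come, the transition state is central.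

Now take the two bonds that break. Do they move one after the other? Along the path H8-C8 and C7-H7 change together, and at the transition state, H8-C8 and C7-H7 are about equally far along. Where does each of the three bonds reach the midpoint of its change? H8-C8 reaches half of its change at 36% of the stretch of the path in which the bonds change, C7-H7 reaches half of its change at 37% of that stretch, and H8-H7 reaches half of its change at 42% of that stretch. On the sequence of breaking and forming, the blind forecast that H8-C8 would change before H8-H7 along the path has the numbers leaning in its favour: they put H8-C8 ahead, though not by enough on every measure for a firm call.

Walk on to the last point of the stretch, and look at the same three bonds once more. At 100% of the stretch of the path in which the bonds change the electronic energy at B3LYP-D3(BJ)/def2-SVP in the gas phase is 44.4 kcal/mol above the minimum at the reactant end of the path, with H8-H7 at 0.77 Å (bond order 0.93), H8-C8 at 2.17 Å (0.04), C7-H7 at 2.16 Å (0.04). The point at 100% of that stretch is not the path's end: its energy stands 11.9 kcal/mol above the minimum at the product end of the path. The whole step carries a reaction energy of 32.5 kcal/mol in electronic energy between the minima at the two ends of the path at B3LYP-D3(BJ)/def2-SVP in the gas phase.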